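`CC(C)/[CH:8]=[S+:7]/[O-:1].c1cc([CH:5]=[CH2:2])co1`

The two bonds to be made, C8-C2 and O1-C5, are read from the labelled reaction `CC(C)/[CH:8]=[S+:7]/[O-:1].c1cc([CH:5]=[CH2:2])co1>>CC(C)[C@H:8]1[S:7][O:1][C@H:5](c2ccoc2)[CH2:2]1`. As drawn, from left to right, this step is a 1,3-dipolar cycloaddition of a sulfine (a thiocarbonyl oxide) to an alkene. This sulfine has two forms, and this step starts from the one with the larger group on carbon across from the oxygen; its barrier and reaction energy count from that form alone. The sulfine `CC(C)/[CH:8]=[S+:7]/[O-:1]` has C8 bearing an isopropyl group and one hydrogen. C8 is doubly bonded to S7, which has a formal positive charge and is singly bonded to O1, the atom with the formal negative charge. Its partner `[CH2:2]=[CH:5]c1ccoc1` is a furan with a vinyl group on the ring: C5 bears one hydrogen and is joined to the furan ring, and C2 is the methylene end of the double bond C2-C5. The methylene end C2 bonds to the sulfine carbon C8, and the ring-bearing carbon C5 bonds to O1. In the same step C8-S7 drops to a single bond and C2-C5 drops to a single bond. The new ring of the product is neutral and has five members, C8, S7, O1, C5 and C2: the isopropyl group stands on C8, the furan ring stands on C5, and each of these carbons keeps one hydrogen. The two barriers told here count from the separated molecules; in this class two molecules meet at the saddle point; all at B3LYP-D3(BJ)/def2-SVP in the gas phase, the geometries and harmonic frequencies too. The energy that vibrations keep at absolute zero, the zero-point energy, differs between starting point and saddle point: that difference is added to the electronic barrier. +1.4 kcal/mol: that is the correction of this step, whose barrier is 6.9 kcal/mol in electronic energy and 8.3 kcal/mol with zero-point energy. 491 of this class's steps give a median correction of +1.5 kcal/mol; their middle four fifths span +1.3 kcal/mol to +1.8 kcal/mol; the step told here lies inside that range. With only the electronic barrier of a further step in hand: add 1.5 kcal/mol, keep 0.3 kcal/mol as margin; at least four of five counted steps lay inside. Tried on this step: 6.9 kcal/mol and 1.5 kcal/mol add up to 8.4 kcal/mol; the calculation gives 8.3 kcal/mol: 0.1 kcal/mol off, inside the margin. This step's numbers are for its exo transition state. A basis as small as def2-SVP describes oxidised sulfur poorly. B3LYP-D3(BJ)/def2-SVP puts this step's electronic barrier too low: on the same geometries ωB97M-V/def2-TZVP gives 18.4 kcal/mol.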